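Which atoms change partners in the step below, and what margin belongs on a further step of its class?

On and beside the reacting atoms of `C[C:5]1=[CH:3][CH2:13][CH2:1][CH:6]=[C:8]1c1ccco1.Cl[C:7]#[CH:10]>>C[c:5]1[cH:3][cH:13][cH:1][cH:6][c:8]1-c1ccco1.Cl[CH:7]=[CH2:10]` the drawing shows these groups: chlorine and a triple bond on C7, one hydrogen and that triple bond on C10, and in the ring the bonded pair C13 and C1, flanked by C3 and C6.

The step drawn here, read from left to right, is a transfer of two hydrogens from a cyclohexadiene to an alkyne, drawn as one step.

On the left stands a six-membered carbon ring with two double bonds, C5-C3 and C6-C8. C5 bears a methyl group, and its ring neighbour C8 bears a furan ring, attached through the furan carbon next to the oxygen. C13 and C1 each carry two hydrogens, among them H13 on C13 and H1 on C1. The partner on the left is chloroethyne, with the triple bond C10-C7.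

On the right stand a benzene ring and chloroethene. The benzene ring has the methyl group on C5 and the furan ring on C8, and C3, C13, C1 and C6 each hold one hydrogen. In chloroethene, C7 holds chlorine and the former H1, while C10 holds the former H13 and the hydrogen it had in the alkyne.

H13 passes from C13 to C10, so C13-H13 is lost and C10-H13 forms. H1 passes from C1 to C7, so C1-H1 is lost and C7-H1 forms. C13-C1, C13-C3, C1-C6 and C5-C8 gain double-bond character in the benzene ring, and C5-C3 and C6-C8, drawn double on the left, are bonds of that ring on the right. C10-C7, triple on the left, is a double bond on the right.

The energies are electronic, in the gas phase; a reaction energy is the difference between the separate, relaxed molecules of the two sides; the geometries come from B3LYP-D3(BJ)/def2-SVP and stay the same at both levels.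

The reaction energy of this step is -61.6 kcal/mol at B3LYP-D3(BJ)/def2-SVP, -60.8 kcal/mol at B3LYP-D3(BJ)/def2-TZVP: a shift of +0.8 kcal/mol.

Among the 46 steps counted for this class, the median shift is +0.9 kcal/mol and eight of ten fall between +0.6 kcal/mol and +1.4 kcal/mol; among those counted, this step lies inside that span.

For a further step in this class, the reaction energy at B3LYP-D3(BJ)/def2-TZVP is estimated as the one at B3LYP-D3(BJ)/def2-SVP plus 0.9 kcal/mol, with a margin of 0.5 kcal/mol (how far that span reaches from its median); the margin is on the shift between the two levels alone, not on how accurate either level is; in this class the margin exceeds half of the median shift (0.5 kcal/mol against 0.9 kcal/mol): eight of ten counted steps shift the same way, by anything from +0.6 kcal/mol to +1.4 kcal/mol, so the rule gives the direction rather than the size.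

On this step: -61.6 kcal/mol plus 0.9 kcal/mol gives -60.7 kcal/mol, against -60.8 kcal/mol at B3LYP-D3(BJ)/def2-TZVP; the two values lie 0.1 kcal/mol apart, inside the margin; the rule aside, 0.8 kcal/mol separates the value at B3LYP-D3(BJ)/def2-SVP from the value at B3LYP-D3(BJ)/def2-TZVP.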